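`C/[N:3]=[CH:8]/[O:9][c:2]1ncc(-c2ccccn2)cn1`

Let's begin with what is drawn. On the left, C2 is a ring carbon standing between the two nitrogens of a six-membered ring, and that ring also carries a pyridyl group on another of its carbons. C2 bears O9. O9 is joined to C8, a carbon with one hydrogen, and C8 is double-bonded to N3, which bears a methyl group. Here is the step: `C/[N:3]=[CH:8]/[O:9][c:2]1ncc(-c2ccccn2)cn1>>C[N:3]([CH:8]=[O:9])[c:2]1ncc(-c2ccccn2)cn1`.

The step drawn here, read from left to right, is a Chapman rearrangement.

On the right, N3 carries the ring, the methyl group and C8, and O9 is bonded to C8 alone. So C2-N3 forms and C2-O9 breaks. C8-N3 drops to a single bond, and O9-C8 rises to a double bond.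

How high is the saddle point on this path? And how far does that number differ from one level to another? We work from one set of structures: the saddle point and the minima on both sides are optimised at B3LYP-D3(BJ)/def2-SVP in gas phase, and every other level is a single point on those structures. One convention for the board: unless the sentence names something else, read every energy as electronic energy at B3LYP-D3(BJ)/def2-SVP in the gas phase and every barrier as measured from the reactant at its lowest located minimum.

We take the shifts one level at a time, opening with the level that keeps the name of the functional and changes the basis set. Set against B3LYP-D3(BJ)/def2-SVP, B3LYP-D3(BJ)/def2-TZVP//B3LYP-D3(BJ)/def2-SVP moves the barrier, counted from the reactant at its lowest located minimum, by 0.8 kcal/mol: the two values count as about the same; both barriers are in electronic energy in the gas phase. Next we keep that basis set and change the functional. Set against B3LYP-D3(BJ)/def2-SVP, PBE0-D3(BJ)/def2-TZVP//B3LYP-D3(BJ)/def2-SVP lowers the barrier, counted from the reactant at its lowest located minimum, by 1.7 kcal/mol; both barriers are in electronic energy in the gas phase. Then come two levels that share a functional and differ in basis set. For the first of them, set against B3LYP-D3(BJ)/def2-SVP, ωB97X-D/def2-SVP//B3LYP-D3(BJ)/def2-SVP moves the barrier, counted from the reactant at its lowest located minimum, by 0.2 kcal/mol: the two values count as about the same; both barriers are in electronic energy in the gas phase. For the second, set against B3LYP-D3(BJ)/def2-SVP, ωB97X-D/6-311+G(d,p)//B3LYP-D3(BJ)/def2-SVP moves the barrier, counted from the reactant at its lowest located minimum, by 0.6 kcal/mol: the two values count as about the same; both barriers are in electronic energy in the gas phase. One level remains. Set against B3LYP-D3(BJ)/def2-SVP, M06-2X/6-311+G(d,p)//B3LYP-D3(BJ)/def2-SVP raises the barrier, counted from the reactant at its lowest located minimum, by 3.0 kcal/mol; both barriers are in electronic energy in the gas phase.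

Now we write the barriers themselves in the same order, opening with the level of the optimisation. The calculation has a 33.2 kcal/mol barrier at B3LYP-D3(BJ)/def2-SVP in the gas phase, in electronic energy, above the reactant at its lowest located minimum. Beside it we write a 34.0 kcal/mol barrier at B3LYP-D3(BJ)/def2-TZVP//B3LYP-D3(BJ)/def2-SVP in the gas phase, in electronic energy, above the reactant at its lowest located minimum. The next entry is a 31.5 kcal/mol barrier at PBE0-D3(BJ)/def2-TZVP//B3LYP-D3(BJ)/def2-SVP in the gas phase, in electronic energy, above the reactant at its lowest located minimum. The pair sharing a functional carries a 33.4 kcal/mol barrier at ωB97X-D/def2-SVP//B3LYP-D3(BJ)/def2-SVP in the gas phase, in electronic energy, above the reactant at its lowest located minimum and a 33.8 kcal/mol barrier at ωB97X-D/6-311+G(d,p)//B3LYP-D3(BJ)/def2-SVP in the gas phase, in electronic energy, above the reactant at its lowest located minimum. The remaining entry is a 36.2 kcal/mol barrier at M06-2X/6-311+G(d,p)//B3LYP-D3(BJ)/def2-SVP in the gas phase, in electronic energy, above the reactant at its lowest located minimum.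

And where does the product lie relative to the reactant? In the same order, the board opens with a reaction energy of -28.6 kcal/mol at B3LYP-D3(BJ)/def2-SVP in the gas phase, in electronic energy, between the reactant and the product, each at its lowest located minimum. Beside it stands a reaction energy of -25.8 kcal/mol at B3LYP-D3(BJ)/def2-TZVP//B3LYP-D3(BJ)/def2-SVP in the gas phase, in electronic energy, between the reactant and the product, each at its lowest located minimum. The next entry is a reaction energy of -26.6 kcal/mol at PBE0-D3(BJ)/def2-TZVP//B3LYP-D3(BJ)/def2-SVP in the gas phase, in electronic energy, between the reactant and the product, each at its lowest located minimum. The pair sharing a functional carries a reaction energy of -29.3 kcal/mol at ωB97X-D/def2-SVP//B3LYP-D3(BJ)/def2-SVP in the gas phase, in electronic energy, between the reactant and the product, each at its lowest located minimum and a reaction energy of -27.4 kcal/mol at ωB97X-D/6-311+G(d,p)//B3LYP-D3(BJ)/def2-SVP in the gas phase, in electronic energy, between the reactant and the product, each at its lowest located minimum. The remaining entry is a reaction energy of -25.6 kcal/mol at M06-2X/6-311+G(d,p)//B3LYP-D3(BJ)/def2-SVP in the gas phase, in electronic energy, between the reactant and the product, each at its lowest located minimum.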